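Question: which bonds have to be made and broken, and what stands at the reacting atoms, in `[cH:9]1[cH:11][n:4][n:10][cH:7][n:3]1.CO/[CH:2]=[CH:6]/C#N>>CO[C@H:2]1[C@@H:11]2[CH:9]=[N:3][C@@H:7]([N:10]=[N:4]2)[C@@H:6]1C#N`?

As drawn, from left to right, this step is a Diels-Alder reaction of an azine with an alkene.

Answer: C11-C2 and C7-C6 have to be made, and no bond breaks outright. Every other change is a change of bond order inside the two partners.

The azine is `[cH:9]1[cH:11][n:4][n:10][cH:7][n:3]1`, a six-membered unsaturated ring that runs C9, C11, N4, N10, C7, N3 and back to C9. Its three carbon atoms each bear one hydrogen, and its three nitrogen atoms bear none. N4 and N10 are neighbours, while N3 stands alone between C7 and C9. The two carbons that react, C11 and C7, lie opposite each other across the ring. C11 has C9 and N4 as its ring neighbours, and C7 has N10 and N3.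

The alkene is `CO/[CH:2]=[CH:6]/C#N`. Its double bond joins C2 and C6, and each of these carbons bears one hydrogen. C2 carries the methoxy group and C6 carries the cyano group, and the two groups are drawn trans. Neither partner has a formal charge.

The new bonds pair the methoxy-bearing C2 with C11 and the cyano-bearing C6 with C7. C2-C6 drops to a single bond. In the ring, C11-N4, N10-C7, C9-C11 and C7-N3 each drop to a single bond, while N4-N10 rises to a double bond and C9-N3 rises to a double bond.

The product is a bicycle with C11 and C7 as its bridgeheads, linked by three bridges of two atoms each: C2-C6, the nitrogen-nitrogen double bond N4-N10, and the carbon-nitrogen double bond C9-N3. C11 now bears hydrogen, C2, C9 and N4, and C7 bears hydrogen, C6, N3 and N10. C2 keeps its methoxy group and hydrogen, and C6 keeps its cyano group and hydrogen, each now on a saturated carbon.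

Counted from the separated molecules; in this class two molecules meet at the saddle point; all at B3LYP-D3(BJ)/def2-SVP, geometries and harmonic frequencies too, as ideal gases at 298.15 K and 1 atm each.

The Gibbs free energy of activation is the electronic barrier plus the changes in zero-point energy and thermal enthalpy, plus the entropy term, which is minus the temperature times the change in entropy.

24.4 kcal/mol in electronic energy, 38.7 kcal/mol in free energy: a correction of +14.3 kcal/mol.

The entropy term alone comes to +13.9 kcal/mol: at the saddle point two molecules move as one unit, and free motion has turned into vibration.

Over 223 counted reactions of the class: a median of +16.0 kcal/mol, +15.1 kcal/mol to +17.0 kcal/mol for four in five; here it lies under that range.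

Among these reactions a correction of +16.0 kcal/mol brought the electronic barrier to the one in free energy, within a margin of 1.0 kcal/mol, in at least four cases in five.

This reaction's own sum, 40.4 kcal/mol, misses the computed 38.7 kcal/mol by 1.7 kcal/mol: outside the margin.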